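The trimethylsilyl group of `COC(=O)O[C:4]1=[CH:8][C@@H:2]([Si:5](C)(C)C)[CH:7]=[CH:1]1` sits on C2, which also carries one hydrogen and is the only saturated carbon of the ring. Its ring neighbours are C8 and C7, and each of these bears one hydrogen. A carbonate group is attached through oxygen to C4, and that oxygen leads on to a carbonyl carbon with a methoxy group. The reactant has a five-membered carbon ring. Going around it from C4, the drawn structure shows a double bond to C8, then C2, then C7, a double bond to C1, and a single bond back to C4. In the reactant, C8 lies between C2 and C4. The product `COC(=O)O[C:4]1=[CH:1][C@H:7]([Si:5](C)(C)C)[CH:2]=[CH:8]1` has the same ring and the same two groups, but the trimethylsilyl group stands on C7, and C1 lies between C7 and C4. The carbonate group stays on C4 in both structures. Silicon therefore moves between two adjacent ring carbons: Si5-C7 forms and Si5-C2 breaks. C2-C8 and C1-C4 each rise to a double bond, and C7-C1 and C4-C8 each drop to a single bond.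

The forecaster pictured a sigmatropic shift of silicon around the ring. The forecaster argued that silicon should bridge the edge between C2 and C7 comfortably in the transition state. The forecaster reasoned that the breaking and forming bonds should lengthen and shorten in concert. The forecaster thought the two ends of the step would be near mirror images, since the carbonate group should be conjugated to the diene in both. A central transition state would be expected from this balance. The forecaster reasoned that the weak carbon-silicon bond and the stabilising bridge should keep the barrier low. The forecaster expected one concerted stage through one transition state.

The path itself comes next, and energies are given in electronic energy at B3LYP-D3(BJ)/def2-SVP in the gas phase, unless something else is named, and a barrier is counted from the minimum at the reactant end of the path. For the progress of the bonds, bond orders are Wiberg bond orders in the IAO basis and charges are IAO charges. On the climb, the things to look at in the molecule are the two distances from silicon to its ring carbons, C2 and C7. 25% into the stretch of the path in which the bonds change, the electronic energy at B3LYP-D3(BJ)/def2-SVP in the gas phase stands at 9.8 kcal/mol above the minimum at the reactant end of the path; Si5-C7 is 2.43 Å long (bond order 0.15), Si5-C2 is 2.04 Å long (0.61).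

The next place to look is the top of the climb. The height of the saddle point comes out as a barrier in electronic energy above the minimum at the reactant end of the path at B3LYP-D3(BJ)/def2-SVP in the gas phase that comes to 15.1 kcal/mol. Beside it stands a barrier in electronic energy above the minimum at the reactant end of the path at ωB97M-V/def2-TZVP//B3LYP-D3(BJ)/def2-SVP in the gas phase that comes to 14.0 kcal/mol. The blind forecast of 15.0 kcal/mol for the barrier in electronic energy above the minimum at the reactant end of the path at B3LYP-D3(BJ)/def2-SVP in the gas phase was 0.1 kcal/mol too low, which counts as a hit.

Where on the path does this saddle point lie? The transition state lies at 51% of the stretch of the path in which the bonds change. At that structure, Si5-C2 and Si5-C7 are about equally far along at the transition state. The blind forecast that the transition state would be central holds: judged by how far the bond changes have come, the transition state is central.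

How do the two bonds at silicon compare over the whole stretch? Si5-C2 reaches half of its change at 49% of the stretch of the path in which the bonds change, and Si5-C7 reaches half of its change at 51% of that stretch. In terms of sequence, the blind forecast that the two bonds would change together along the path holds: along the path Si5-C2 and Si5-C7 change together.

Beyond the saddle point, on the way to the product end, the same two distances are worth reading again. 73% into the stretch of the path in which the bonds change, the electronic energy at B3LYP-D3(BJ)/def2-SVP in the gas phase stands at 11.1 kcal/mol above the minimum at the reactant end of the path; Si5-C7 is 2.05 Å long (bond order 0.60), Si5-C2 is 2.42 Å long (0.16).

The blind forecast that the path would run in one stage holds: the path has a single stage.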